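How high is the barrier for this turn? I start with the drawing.

`[C@H]1(CC[N:4]([C:1]([N:5]2[CH2:6]C[C@H](N(C(=O)c3ccc(s3)-c3ccc(CC)cc3)C)[CH2:3]2)=[O:2])C1)N(C)C`

The moving bond is C1-N5. C1 is the carbonyl carbon. It carries O2, N4 and N5. N4 belongs to a pyrrolidine ring with a dimethylamino group on it. N5 belongs to a second pyrrolidine ring, and its two ring neighbours are C3 and C6. C3 sits beside the ring carbon that bears the methylated amide nitrogen. C6 sits beside a plain methylene. That amide leads out to a thiophene and an ethylphenyl group, far from the axis.

The step is a turn about the bond from carbon to nitrogen of a urea. I keep the labels in view and turn to the source of the numbers. OrbMol v2 (a neural network potential) produced the energies and coordinates. Before those numbers, I go back to the forecast.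

The forecaster noted that C1 carries both N4 and N5, and reasoned that nitrogens donating into the same carbonyl left each partial double bond weaker than in a simple amide. The fully substituted urea also looked crowded, with the ring methylenes on N5 and N4 clashing across C1 on the side away from O2, and that suggested a start already twisted and somewhat pyramidal at both nitrogens, with a raised minimum. As N5 turned, its lone pair was expected to leave conjugation while N4 donated harder and its bond to C1 shortened. The clash was also expected to ease once the N5 ring stood perpendicular to the urea plane, repaying some strain at the saddle point, where N5 was to pyramidalize strongly. All this pointed to a barrier well below the usual gas-phase amide value, and the distant aryl thiophene amide and dimethylamino group were given little part. The axis was expected to stretch from its starting length toward a single bond between a carbonyl carbon and a pyramidal nitrogen.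

Now the calculation. Counting starts at the starting minimum, with gas-phase electronic energy. I read a barrier of 5.5 kcal/mol. The path was followed from a single initial conformer. The forecast of 9.5 kcal/mol for the barrier ended up 4.0 kcal/mol too high. The end lies at -0.6 kcal/mol against the start, which counts as level. C6 and C3 trade places: C6 is on the side of O2 at the start, C3 at the end.

Now the lengths. C1-N5 is 1.39 Å at the start, 1.44 Å at the transition state and 1.38 Å at the end. For the axis at the saddle point the forecast was 1.45 Å, 0.01 Å too long. I check the other bonds on C1. At the saddle point C1-N4 reads 1.34 Å; it is 1.37 Å at the start and 1.38 Å at the end. C1-O2 keeps the value 1.22 Å from start to end.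

Now the torsions. At the start the torsion O2-C1-N5-C6 is about 0°, at the saddle point 58°, at the end about 145°. The dihedral angle O2-C1-N5-C3 is about -135° at the start, -58° in the transition state and about 0° at the end. At the saddle point both groups on N5 lean toward O2, one on each face of the carbonyl plane.

Last, one final reading. At the saddle point the total of the bond angles around N5 comes to about 330°; it is 344° at the start and 352° at the end. I mark the edge of this path. Only one of the two ways over the top was computed. A last note on the energies. The potential approximates ωB97M-V in def2-TZVPD.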